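Two reactions are drawn here, the 3-chlorophenyl member `C[B:3](C)[C@H:9]1[CH:1]=[CH:5][CH:2]=[C:6]1c1cccc(Cl)c1>>C[B:3](C)[C@@H:1]1[CH:9]=[C:6](c2cccc(Cl)c2)[CH:2]=[CH:5]1` and the cyclopropyl member `C[B:3](C)[C@H:9]1[CH:1]=[CH:5][CH:2]=[C:6]1C1CC1>>C[B:3](C)[C@@H:1]1[CH:9]=[C:6](C2CC2)[CH:2]=[CH:5]1`. Read from left to right, both reactions drawn here are of one class: each is a [1,5]-sigmatropic shift of a boryl group around a cyclopentadiene ring.

The two reactions differ at one position: C6 carries a 3-chlorophenyl group in the 3-chlorophenyl member and a cyclopropyl group in the cyclopropyl member. All else in the drawings is common to both. Each reactant is built on a five-membered carbon ring, made up of C9, C1, C5, C2 and C6, with double bonds at C1-C5 and C2-C6. C9 is the one saturated ring carbon; it carries a hydrogen and a dimethylboryl group, whose boron atom is B3. In both members B3-C9 breaks and B3-C1 forms, which moves the boryl group from C9 to its ring neighbour C1; the two methyl groups on boron take no part. Within the ring, C9-C6 and C5-C2 each rise to a double bond, and C1-C5 and C2-C6 each drop to a single bond. The varied group stands on C6, which is bonded to C9, the atom that gives up boron, and to C2. C6 has no bond to C1, the atom that receives boron, and the bond from C6 to the varied group neither forms nor breaks. Each product is an isomer of its reactant: a cyclopentadiene with C1 as its saturated ring carbon, bearing the dimethylboryl group, and with the varied group still on C6.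

Each structure is the one optimised at B3LYP-D3(BJ)/def2-SVP, whatever the level of its energy; both members' barriers are counted from the reactant at its lowest located minimum; a gap is called only where it is larger than 1.0 kcal/mol; electronic energy and the gas phase apply to every barrier here. At B3LYP/def2-SVP the barrier is 4.2 kcal/mol for the 3-chlorophenyl member and 3.1 kcal/mol for the cyclopropyl member; between the two lies a gap of 1.1 kcal/mol, the cyclopropyl member being the lower. The barriers at B3LYP-D3(BJ)/def2-SVP are 5.0 kcal/mol for the 3-chlorophenyl member and 3.6 kcal/mol for the cyclopropyl member; the gap is 1.4 kcal/mol, and the lower barrier is the cyclopropyl member's. Set against B3LYP/def2-SVP, B3LYP-D3(BJ)/def2-SVP moves the 3-chlorophenyl member's barrier by +0.8 kcal/mol and the cyclopropyl member's by +0.5 kcal/mol; the gap, the cyclopropyl member's barrier less the 3-chlorophenyl member's, goes from -1.1 kcal/mol to -1.4 kcal/mol: a move of 0.3 kcal/mol. Across 71 counted pairs of 53 reactions in this class, a single barrier moves by a median of 0.5 kcal/mol, the gap of a pair by a median of 0.3 kcal/mol, signs left aside; eight of ten gaps stay within 0.7 kcal/mol; 38 of the pairs have a gap that is called at B3LYP/def2-SVP: at B3LYP-D3(BJ)/def2-SVP the order is kept in 35 of these, turned round in none and too close to call in 3; the count takes in this pair too. If a further pair of this class is in question, the gap at B3LYP/def2-SVP stands for the gap at B3LYP-D3(BJ)/def2-SVP, give or take 0.7 kcal/mol in eight cases of ten; the barriers themselves move somewhat further: 0.5 kcal/mol in the median against 0.3 kcal/mol, less than twice as far; the 0.7 kcal/mol comes from the spread of the gaps' moves and says nothing of the error of either level. Worked on this pair: a move of 0.3 kcal/mol, within the allowance of 0.7 kcal/mol; the order of the two holds, with the cyclopropyl member the lower at B3LYP/def2-SVP as at B3LYP-D3(BJ)/def2-SVP.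

How often such an estimate holds was counted on some computed cases of the class; for further cases it may hold less often.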